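Start with what the forecaster could see, and what it could not. It had the structures, the bonds that change, the level and the medium, and it had no number from the calculation. You get the same view now: `C1CC1N1[CH2:4][CH:1]=[CH:8][CH2:3]1>>C1CC1n1[cH:4][cH:1][cH:8][cH:3]1.[H][H]`.

As drawn, from left to right, this step is a loss of dihydrogen from a five-membered ring (a 1,4-elimination across the ring).

Read the reactant with me. The ring has five members: the nitrogen, C4, C1, C8 and C3. C4 and C3 both flank the nitrogen, and each carries a hydrogen that leaves, H4 on C4 and H3 on C3. C1 and C8 are joined by the drawn double bond, and a cyclopropyl group stands on the nitrogen. Which bonds must change? H4-C4 breaks, C3-H3 breaks, and H4-H3 forms. In the drawn product C4-C1 and C8-C3 rise to double bonds, and C1-C8 drops to a single bond.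

What would somebody reason from this view alone? The forecaster judged the cyclopropyl group to be a spectator, so the two cleavages should stay equivalent. It expected each breaking bond to stretch to the same extent at the transition state. The forecaster argued that two strong carbon-hydrogen bonds would have to break to a large degree before the new bond and the ring paid anything back. It also reasoned that the nitrogen lone pair should shave something off the barrier. The forecaster expected a central transition state, with bond breaking and bond making roughly level.

Now you turn to the calculation, and the geometry comes up for inspection. How far does H4-C4 stretch? The path opens with an H4-C4 distance of 1.12 Å at the reactant end of the path and arrives at an H4-C4 distance of 1.50 Å at the transition state. The forecast of 1.42 Å for H4-C4 turned out 0.08 Å too short, which counts as a hit.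

Cross the ring to the other leaving hydrogen. Here the path opens with a C3-H3 distance of 1.12 Å at the reactant end of the path and arrives at a C3-H3 distance of 1.50 Å at the transition state. The forecast of 1.42 Å for C3-H3 turned out 0.08 Å too short, which counts as a hit.

And the bond being made? The transition state has an H4-H3 distance of 1.11 Å, and the path ends on an H4-H3 distance of 0.76 Å at the product end of the path.

You need one convention for the next numbers: by bond order is meant the Wiberg bond order in the IAO basis, by charge the IAO charge, at B3LYP-D3(BJ)/def2-SVP. What happens to the charge on the two hydrogens? H4 shows a charge of 0.10 e on H4 at the reactant end of the path, then a charge of -0.02 e on H4 at the transition state. For H3 you find a charge of 0.10 e on H3 at the reactant end of the path, then a charge of -0.02 e on H3 at the transition state.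

Next, look at the bonds themselves at the transition state. The two breaking bonds show a bond order of 0.48 for H4-C4 and a bond order of 0.48 for C3-H3, and the forming one shows a bond order of 0.39 for H4-H3. Inside the ring you read a bond order of 1.21 for C4-C1, a bond order of 1.21 for C8-C3 and a bond order of 1.67 for C1-C8.

So where on the way from reactant to product does this structure stand? The three forming and breaking bonds have made 45% of their change in bond order on average. At the transition state, C3-H3 and H4-C4 are about equally far along, and along the path C3-H3 and H4-C4 change together. The path has a single stage, with a synchronicity of 0.94 at the transition state. The blind forecast that the transition state would be central holds: this is a central transition state.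

That leaves the energy, and you should fix the setting for it. The setting, unless another is named: free energy (low modes after Grimme, 1 M), ωB97M-V/def2-TZVP//B3LYP-D3(BJ)/def2-SVP, the gas phase, with a barrier measured from the minimum at the reactant end of the path.

How do the two ends of the path compare? Between them the calculation has a -3.0 kcal/mol reaction energy between the minima at the two ends of the path, in free energy (low modes after Grimme, 1 M) at ωB97M-V/def2-TZVP//B3LYP-D3(BJ)/def2-SVP in the gas phase.

Does a surrounding medium move the barrier? Going from the gas phase to a conductor-like polarizable continuum model of acetonitrile at B3LYP-D3(BJ)/def2-SVP, in electronic energy, lowers the barrier, counted from the reactant at its lowest located minimum, by 1.1 kcal/mol. Going from the gas phase to a conductor-like polarizable continuum model of toluene at B3LYP-D3(BJ)/def2-SVP, in electronic energy, moves the barrier, counted from the reactant at its lowest located minimum, by 0.6 kcal/mol: the two values count as about the same.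

Back, then, to the height of the climb itself: the barrier in free energy (low modes after Grimme, 1 M) above the minimum at the reactant end of the path in the gas phase, always with the saddle point and the minima on both sides as optimised at B3LYP-D3(BJ)/def2-SVP, comes to 42.5 kcal/mol at B3LYP-D3(BJ)/def2-SVP, 41.7 kcal/mol at PBE0-D3(BJ)/def2-TZVP, 45.7 kcal/mol at ωB97X-D/def2-SVP, 46.0 kcal/mol at ωB97X-D/def2-TZVP and 44.7 kcal/mol at ωB97M-V/def2-TZVP. The blind forecast of 41.0 kcal/mol for the barrier in free energy (low modes after Grimme, 1 M) above the minimum at the reactant end of the path at ωB97M-V/def2-TZVP//B3LYP-D3(BJ)/def2-SVP in the gas phase turned out 3.7 kcal/mol too low.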